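`C[N-:8][N+:4]#[C:9]C(F)(F)F.C[C:5](C)=[CH2:6]>>C[N:8]1[N:4]=[C:9](C(F)(F)F)[C:5](C)(C)[CH2:6]1`

`C[N-:8][N+:4]#[C:9]C(F)(F)F.C[C:5](CO)=[CH2:6]>>C[N:8]1[N:4]=[C:9](C(F)(F)F)[C@@:5](C)(CO)[CH2:6]1`

The pair shown is made of two reactions of a single class: from left to right as drawn, a 1,3-dipolar cycloaddition of a nitrile imine to an alkene each time.

Same in both the methyl member and the hydroxymethyl member: the left-hand side holds two molecules, and one of them is the nitrile imine, with a methyl group on N8, the trifluoromethyl group on C9, and N4 between them. N8 carries a formal negative charge, N4 a formal positive one, and N4 and C9 are joined by a triple bond. The other molecule is an alkene whose double bond joins C5 to the methylene end C6, with a methyl group on C5. The right-hand side is one molecule, a ring of five atoms running N8, N4, C9, C5, C6 and back to N8. Two bonds are new there: C9-C5 and N8-C6. No bond is gone outright, but C5-C6 drops to a single bond, C9-N4 is a double bond, and the formal charges are gone. The changed group is the remaining substituent on C5: a methyl group in the methyl member, a hydroxymethyl group in the hydroxymethyl member. On the left-hand side it stands on the alkene carbon C5; on the right-hand side it stands on the ring carbon C5, which now also bears C9. Either way it is on an atom whose bonds change, and the hydroxyl oxygen of the hydroxymethyl group is one carbon away from C5.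

One definition serves both members: right-hand side less left-hand side, taken between the separate, relaxed molecules of the two sides; reaction energies are ranked with their signs, the more negative being the lower, and not ranked at 1.0 kcal/mol or less apart; the four reaction energies are computed at B3LYP-D3(BJ)/def2-SVP for the gas phase; neither kind of energy has structures of its own: structures and harmonic frequencies are those of B3LYP-D3(BJ)/def2-SVP; in the free energies the temperature is 298.15 K and each molecule is an ideal gas at 1 atm; two molecules end as one in both reactions: translation and rotation are given up for vibration, a loss of entropy that the free energy counts and the electronic energy does not.

The methyl member's reaction energy in electronic energy amounts to -69.1 kcal/mol, the hydroxymethyl member's to -73.0 kcal/mol, so that the hydroxymethyl member lies 3.9 kcal/mol lower.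

The methyl member has a reaction energy of -49.0 kcal/mol in free energy, the hydroxymethyl member one of -51.4 kcal/mol; the difference comes to 2.4 kcal/mol, and the lower value belongs to the hydroxymethyl member.

The difference, the hydroxymethyl member's reaction energy less the methyl member's, is what a formal exchange would cost or give: the hydroxymethyl member's reaction forwards together with the methyl member's backwards.

From electronic energy to free energy, +20.1 kcal/mol is the shift of the methyl member's reaction energy and +21.6 kcal/mol that of the hydroxymethyl member's; the difference reads -3.9 kcal/mol in electronic energy and -2.4 kcal/mol in free energy and so changes by 1.5 kcal/mol.

In this class, where 149 pairs of 178 reactions are counted, one reaction energy shifts by 19.2 kcal/mol and a pair's difference by 0.4 kcal/mol (median sizes); in eight pairs out of ten the difference changes by 0.8 kcal/mol at most; a lower member is named in electronic energy in 101 pairs; in free energy that member stays lower in 93, gives way in none, and the call is too close in 8; this pair is part of that count.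

For a pair of the class that was not counted, take the difference as it stands in electronic energy and use that value in free energy: eight pairs out of ten stay within 0.8 kcal/mol; the ranking is kept in 93 of 101 ranked pairs; one reaction energy alone shifts by 19.2 kcal/mol in the median, at least double the 0.4 kcal/mol of a difference; the accuracy of the harmonic treatment is not what these counts test.

Held against that rule, this pair's difference changes by 1.5 kcal/mol, outside the rule's 0.8 kcal/mol; and the hydroxymethyl member keeps the lower reaction energy from electronic energy to free energy.

How often such an estimate holds was counted on some computed cases of the class; for further cases it may hold less often.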